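The trifluoromethyl member: `Cn1cc(C(F)(F)F)[n:3][c:6]1[N:5]=[N+:7]=[N-:4]>>Cn1cc(C(F)(F)F)[n:3]2[c:6]1[n:5][n:7][n:4]2`. The trifluoromethoxy member: `Cn1cc(OC(F)(F)F)[n:3][c:6]1[N:5]=[N+:7]=[N-:4]>>Cn1cc(OC(F)(F)F)[n:3]2[c:6]1[n:5][n:7][n:4]2`.

One class holds both reactions shown: taken from left to right as drawn, either one is an azide-tetrazole ring closure.

The single change between the two structures is the group on one ring carbon: the trifluoromethyl member carries a trifluoromethyl group there, and the trifluoromethoxy member carries a trifluoromethoxy group, bound to that carbon through its oxygen. Each left-hand side is a five-membered ring of two nitrogens and three carbons. One ring nitrogen bears a methyl group; the other is N3, which has no substituent. C6 stands between these two nitrogens and bears the azide chain, with N5 on C6, N7 in the middle and N4 at the end; N7 has a positive formal charge and N4 a negative one. Each right-hand side has two fused five-membered rings. The new ring consists of four nitrogens and one carbon. In both reactions the new bond is N3-N4, which closes the ring N3, C6, N5, N7, N4. No drawn bond is gone, and the formal charges on N7 and N4 are absent on the right-hand side. C6-N5 gains double-bond character. On both sides of each reaction, the changed group sits on the ring carbon bonded directly to N3, next to an atom whose bonds change.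

Reaction energies are ranked with their signs, the more negative being the lower, and not ranked at 1.0 kcal/mol or less apart; right-hand side less left-hand side, taken between the reactant and the product, each at its lowest located minimum: that is either member's reaction energy; the four numbers rest on the structures optimised at B3LYP-D3(BJ)/def2-SVP; gas phase and electronic energy are common to the four reaction energies. At B3LYP/def2-SVP the reaction energy of the trifluoromethyl member is 15.9 kcal/mol and that of the trifluoromethoxy member 18.4 kcal/mol: the trifluoromethyl member is lower in reaction energy by 2.5 kcal/mol. At B3LYP-D3(BJ)/def2-SVP, 14.9 kcal/mol is computed as the reaction energy of the trifluoromethyl member, 17.4 kcal/mol as that of the trifluoromethoxy member: a difference of 2.5 kcal/mol, and the trifluoromethyl member lies lower. The difference, the trifluoromethoxy member's reaction energy less the trifluoromethyl member's, is what a formal exchange would cost or give: the trifluoromethoxy member's reaction forwards together with the trifluoromethyl member's backwards. The trifluoromethyl member's reaction energy shifts by -1.0 kcal/mol between B3LYP/def2-SVP and B3LYP-D3(BJ)/def2-SVP; the trifluoromethoxy member's shifts by -1.0 kcal/mol; the difference is +2.5 kcal/mol both times: unchanged to the tenth. In this class, where 447 pairs of 391 reactions are counted, the median shift of a reaction energy is 0.7 kcal/mol in size, the median change of a difference 0.1 kcal/mol; eight in ten differences change by 0.1 kcal/mol or less; a lower member is named at B3LYP/def2-SVP in 166 pairs; at B3LYP-D3(BJ)/def2-SVP that member stays lower in 159, gives way in none, and the call is too close in 7; the pairs counted for the class include this pair. For one more pair from the class, carry the difference at B3LYP/def2-SVP over unchanged; eight times out of ten the difference at B3LYP-D3(BJ)/def2-SVP lies within 0.1 kcal/mol of that; in 159 of the 166 ranked pairs the lower member stays the same; one reaction energy alone shifts by 0.7 kcal/mol in the median, at least double the 0.1 kcal/mol of a difference; whether either level is right in itself, these counts do not say. In this pair the difference is the same to the tenth at both settings, within the rule's 0.1 kcal/mol; and the trifluoromethyl member keeps the lower reaction energy from B3LYP/def2-SVP to B3LYP-D3(BJ)/def2-SVP.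

How often such an estimate holds was counted on some computed cases of the class; for further cases it may hold less often.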